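The question: compare the boat path and the chair path that lead from `[CH2:8]=[C:5](OC)[O:4][CH2:9]/[CH:1]=[CH:6]/OC(C)C` to `C=C[C@H](CC(=O)OC)OC(C)C`. Does the shape of the reacting ring at the transition state tell these two paths apart?

Start with the structures. In the reactant, C5 carries a methoxy group and O4 and is double-bonded to the methylene carbon C8. O4 leads on to the methylene carbon C9, C9 is bonded to C1, and C1 is double-bonded to C6, which carries the isopropoxy group. Read along this chain, the atoms C8, C5, O4, C9, C1 and C6 make up the six reacting atoms, with C8 and C6 at its two ends. The labelled reaction is `CO[C:5](=[CH2:8])[O:4][CH2:9]/[CH:1]=[CH:6]/OC(C)C>>CO[C:5]([CH2:8][C@H:6](OC(C)C)[CH:1]=[CH2:9])=[O:4]`.

In the product, C5 belongs to an ester group, C9 and C1 form a vinyl group, and C6 carries that vinyl group, the isopropoxy group and the methylene carbon C8. Reading the two sides against each other, C8-C6 forms and O4-C9 breaks. In the same step, C5-O4 rises to a double bond and C9-C1 rises to a double bond. C8-C5 drops to a single bond and C1-C6 drops to a single bond.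

This list of bonds is the same for both paths, and both end in the same product as drawn. The fork lies in the name alone: the reacting atoms pass through a boat on one path and through a chair on the other. Three questions are open. How high is the barrier on each path? Can a winner be named between them? How far has each changing bond come at each transition state?

Energies are given in electronic energy at ωB97M-V/def2-TZVP//B3LYP-D3(BJ)/def2-SVP in the gas phase, unless something else is named, and a barrier is counted from the reactant at its lowest located minimum. As for the height of the two barriers, the calculation finds that the barrier in electronic energy above the reactant at its lowest located minimum at ωB97M-V/def2-TZVP//B3LYP-D3(BJ)/def2-SVP in the gas phase on the boat path, 24.7 kcal/mol, and that on the chair path, 24.2 kcal/mol, are about the same. Taking the difference between the two paths, the barrier in electronic energy above the reactant at its lowest located minimum at ωB97M-V/def2-TZVP//B3LYP-D3(BJ)/def2-SVP in the gas phase of the chair path and that of the boat path lie 0.5 kcal/mol apart, which counts as about the same. For the verdict on the fork, the chair path and the boat path lie too close to name a winner. At the far side of the step, the computed result is that the reaction energy in electronic energy between the separate, relaxed molecules of the two sides at ωB97M-V/def2-TZVP//B3LYP-D3(BJ)/def2-SVP in the gas phase on the boat path, -32.3 kcal/mol, and that on the chair path, -32.3 kcal/mol, are about the same.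

Now the inside of the two transition states. Charges are IAO charges and bond orders are Wiberg bond orders in the IAO basis, at B3LYP-D3(BJ)/def2-SVP. Setting the boat and the chair structure side by side, the two paths are about the same in the share of its change in bond order that C8-C6 has made, the share of its change in bond order that O4-C9 has made, the charge on C8, the charge on O4, the charge on C9 and the charge on C6, all at the transition state. Each path still has its own account of the two bonds that matter. Which has come further on the boat path, the new bond C8-C6 or the breaking bond O4-C9? At the boat transition state, C8-C6 is less advanced than O4-C9. And on the chair path? At the chair transition state, O4-C9 is further along than C8-C6. Where do the two transition states stand between reactant and product? The transition state is early in both paths.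

One pair of numbers remains for the reader to set beside the barriers above. In the calculation, the boat path has a barrier on the boat path of 18.0 kcal/mol in electronic energy above the reactant at its lowest located minimum at B3LYP-D3(BJ)/def2-SVP in the gas phase. The chair path has a barrier on the chair path of 19.0 kcal/mol in electronic energy above the reactant at its lowest located minimum at B3LYP-D3(BJ)/def2-SVP in the gas phase.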